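Which bonds have to be made and which broken in this step? Read them off the drawing with me: `COC[C:4]1=[C:7](OC)[CH2:5][S:1](=O)(=O)[CH2:2]1>>COC[C:4]([C:7](OC)=[CH2:5])=[CH2:2].O=[S:1]=O`. The step drawn here, read from left to right, is a cheletropic loss of sulfur dioxide from a 3-sulfolene to a diene.

Two bonds break, C5-S1 and C2-S1, and both belong to S1. What becomes of the carbon framework? C5-C7 rises to a double bond, C4-C2 rises to a double bond, and C7-C4 drops to a single bond. Now look at the molecule on the left, `COC[C:4]1=[C:7](OC)[CH2:5][S:1](=O)(=O)[CH2:2]1`. You have a five-membered ring made of S1, C2, C4, C7 and C5, with two oxygens doubly bonded to S1. What sits on the carbons? C2 and C5 are methylene groups, one on each side of S1. C4 carries a methoxymethyl group, and C7 carries a methoxy group. And on the right? You have two molecules. One is the open-chain diene `[CH2:2]=[C:4](COC)[C:7](=[CH2:5])OC`, where C2 and C5 are the two methylene ends and C4 and C7 are the inner carbons. The other is sulfur dioxide, `O=[S:1]=O`, in which S1 has two oxygens as its partners.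

Electronic energies in the gas phase are used throughout; reaction energies are differences between the separate, relaxed molecules of the two sides; one set of geometries, optimised at B3LYP-D3(BJ)/def2-SVP, serves both levels. The reaction energy of this step is 6.6 kcal/mol at B3LYP-D3(BJ)/def2-SVP, 11.3 kcal/mol at B3LYP-D3(BJ)/def2-TZVP, a shift of +4.7 kcal/mol. Over 493 counted steps of this class, the same change of level shifts the reaction energy by +4.1 kcal/mol in the median, by +2.3 kcal/mol to +5.6 kcal/mol in eight of ten; among those counted, this step lies inside that span. For a further step in this class, the reaction energy at B3LYP-D3(BJ)/def2-TZVP is estimated as the one at B3LYP-D3(BJ)/def2-SVP plus 4.1 kcal/mol, give or take 1.8 kcal/mol (how far that span reaches from its median); the margin is on the shift between the two levels alone, not on how accurate either level is. Applied to this step, the rule turns 6.6 kcal/mol into 10.7 kcal/mol (plus 4.1 kcal/mol), against 11.3 kcal/mol at B3LYP-D3(BJ)/def2-TZVP; the two values lie 0.6 kcal/mol apart, inside the margin.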